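The bonds to be made and broken carry their atom labels in `C1CC1[C:9]1=[CH:2][CH2:3][C:1](=[O:4])[CH2:8]1>>[O+:4]#[C-:1].C1CC1[C:9]([CH:2]=[CH2:3])=[CH2:8]`. C3-C1 and C8-C1 break, C3-C2 rises to a double bond, and C9-C8 rises to a double bond. The step drawn here, read from left to right, is a cheletropic loss of carbon monoxide from a cyclic ketone to a diene.

What is the starting molecule? `[O:4]=[C:1]1[CH2:3][CH:2]=[C:9](C2CC2)[CH2:8]1` has a five-membered ring of C1, C3, C2, C9 and C8. C1 is the carbonyl carbon, double-bonded to O4, and its two ring neighbours are the methylene carbons C3 and C8. C2 and C9 share the double bond of the ring. C2 bears one hydrogen, and C9 bears a cyclopropyl group, the one substituent on the ring.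

Where do the two breaking bonds lie? Both run from C1, C3-C1 on one side of the carbonyl carbon and C8-C1 on the other. C1 gives up both of its ring bonds and departs with O4 attached.

What becomes of the other four ring carbons? They make up the open chain of `[CH2:3]=[CH:2][C:9](=[CH2:8])C1CC1`. C2-C9 drops to a single bond. C3 and C8 are now the two methylene ends of the diene. Each keeps its two hydrogens, and C2 keeps its one. The cyclopropyl group stays on C9, and none of the bonds of its three-membered ring changes.

And the departing fragment? `[C-:1]#[O+:4]` is carbon monoxide. C1-O4, a double bond in the ketone, is a triple bond here, and C1 bears no other atom. As drawn, C1 carries a formal negative charge and O4 a formal positive charge.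

Geometries from B3LYP-D3(BJ)/def2-SVP; on them electronic energies in the gas phase, barriers from the reactant at its lowest located minimum. The barrier of this step: 54.4 kcal/mol at B3LYP-D3(BJ)/def2-SVP; 56.8 kcal/mol at ωB97M-V/def2-TZVP; the move, +2.4 kcal/mol. The class's own record, 378 steps computed alike: a median move of +2.5 kcal/mol, eight of ten from +1.2 kcal/mol to +3.4 kcal/mol: this step lies inside that span. A next step of this class computed alike: its barrier at B3LYP-D3(BJ)/def2-SVP plus the class's median, give or take 1.3 kcal/mol, is what to expect at ωB97M-V/def2-TZVP: it held in eight of ten or more of these steps. Held against this step: the sum, 56.9 kcal/mol, lies 0.1 kcal/mol from the barrier at ωB97M-V/def2-TZVP, 56.8 kcal/mol: inside the allowance.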